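The groups on and next to the reacting atoms can be read from the reaction as drawn: `COc1ccc([CH:6]=[N+:3]=[N-:7])cc1.C[C:9]#[C:4]Br>>COc1ccc([C@H:6]2[N:3]=[N:7][C:9](C)=[C:4]2Br)cc1`.

As drawn, from left to right, this step is a 1,3-dipolar cycloaddition of a diazo compound to an alkyne.

In the diazo compound, C6 carries one hydrogen and a benzene ring, and that ring has a methoxy group para to C6. C6 is double-bonded to N3, and N3 is double-bonded to the terminal N7. N3 carries the formal positive charge and N7 the formal negative charge. The alkyne has a triple bond between C4 and C9, with a bromine atom on C4 and a methyl group on C9, and neither of these two carbons bears a hydrogen. Neither molecule has a ring among its reacting atoms. The benzene ring, the methoxy group, the methyl group and the bromine atom all remain attached as drawn, and none of their bonds is among those that change.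

The drawing pairs the two ends of the diazo unit with the two ends of the alkyne: C6 with the bromine-bearing C4, and N7 with the methyl-bearing C9. Two bonds form, C6-C4 and N7-C9. C6-N3 drops to a single bond, and C4-C9 drops to a double bond. No atom leaves: the product holds every atom of both reactants. The ring closed through C6, N3, N7, C9 and C4 is new. C6 now bears four different groups and is drawn with one defined configuration, and N3 and N7 carry no formal charge.

Counted from the separated molecules; in this class two molecules meet at the saddle point; all at B3LYP-D3(BJ)/def2-SVP in the gas phase, the geometries and harmonic frequencies too. Zero-point energy is what a molecule's vibrations keep at absolute zero; a barrier takes in its change from starting point to saddle point. In electronic energy 11.3 kcal/mol, with zero-point energy 12.2 kcal/mol: this reaction's correction comes to +0.9 kcal/mol. In the 227 reactions counted for this class the median correction is +0.8 kcal/mol, four in five from +0.5 kcal/mol to +1.2 kcal/mol. What to try on a further reaction of the class: add 0.8 kcal/mol, allow a margin of 0.4 kcal/mol; at least four cases in five stayed inside that. Here: 11.3 kcal/mol plus 0.8 kcal/mol makes 12.1 kcal/mol, against 12.2 kcal/mol computed: 0.1 kcal/mol apart, inside the margin.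

How often such an estimate holds was counted on some computed cases of the class; for further cases it may hold less often.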